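`[O:9]=[CH2:1].C/N=[C:2](\[CH3:6])[CH2:8]C`

Six atoms close the ring in which everything changes: C1, O9, H6, C6, C2 and C8. The whole step is `[O:9]=[CH2:1].C/N=[C:2](\[CH3:6])[CH2:8]C>>CN=[C:2]=[CH2:6].C[CH2:8][CH2:1][OH:9]`. One reactant is formaldehyde, `[O:9]=[CH2:1]`, which brings C1 and O9. The other is the imine `C/N=[C:2](\[CH3:6])[CH2:8]C`, which brings the remaining four ring atoms. C2 is the imine carbon; on it sit the methyl group of C6, which carries H6, and the ethyl group that is attached through C8.

What has to happen between the two drawings? C1-C8 forms and O9-H6 forms. C8-C2 breaks and H6-C6 breaks. In the products the ethyl group and H6 both belong to the former formaldehyde, giving `C[CH2:8][CH2:1][OH:9]`, and what is left of the imine is `[CH2:6]=[C:2]=NC`, where C6-C2 rises to a double bond. C1-O9 drops to a single bond.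

Drawings say nothing about the geometry at the saddle point. How long are the four bonds there? The calculation gives 1.98 Å for C1-C8 and 1.69 Å for O9-H6 and 2.40 Å for C8-C2 and 1.13 Å for H6-C6 at the transition state.

Lengths of bonds between different elements are hard to set against each other, and a common scale is needed. For that, the bond orders are of Wiberg's kind, in the IAO basis and the charges are IAO charges, at B3LYP-D3(BJ)/def2-SVP on the data set's geometries. How do the two breaking bonds compare on that scale? The calculation finds that the bond order of C8-C2 at the transition state, 0.25, is smaller than that of H6-C6, 0.77. And the two forming ones? Here the bond order of C1-C8 at the transition state, 0.55, is larger than that of O9-H6, 0.14.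

A bond order alone does not tell what share of its change a bond has made. For the carbon-carbon pair, C8-C2 has made 75% of its change in bond order at the transition state, and C1-C8 has made 55% of its change in bond order. For the two bonds to hydrogen, H6-C6 has made 19% of its change in bond order, and O9-H6 has made 16% of its change in bond order. Which of the two carbon-carbon bonds stands further from its reactant value? At the transition state, C1-C8 is less advanced than C8-C2. How does the new carbon-carbon bond stand against the new bond to oxygen? At the transition state, C1-C8 is further along than O9-H6.

With the ethyl carbon held by two partial bonds, where does the charge sit? The calculation puts -0.34 e on C8 at the transition state, 0.29 e on C2 and -0.56 e on O9.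

Does the saddle point look like one side? Over the whole ring, on average the four forming and breaking bonds stand at 41% of their change in bond order, and the saddle point is central.

Only now the question of cost, and with it the question of whose numbers these are. On the convention: what follows is electronic energy at B3LYP-D3/TZVP in the gas phase wherever nothing else is named, with each barrier counted from the separate reactants, each as the data set optimised it on its own. The saddle point and the energies, at B3LYP-D3/TZVP, come from the RGD1 data set, which assigned the saddle point to this reaction with a trained classifier and reports no path followed from it at a DFT level; ours, on the data set's geometries, are the bond orders and charges, at B3LYP-D3(BJ)/def2-SVP. How high is the climb? The calculation gives an 80.7 kcal/mol barrier in electronic energy at B3LYP-D3/TZVP in the gas phase (above the separate reactants, each as the data set optimised it on its own). How do the two sides compare? It gives a reaction energy of 11.0 kcal/mol in electronic energy at B3LYP-D3/TZVP in the gas phase (between the molecules of the two sides, each as the data set optimised it on its own). And for the way back it gives a 69.6 kcal/mol reverse barrier in electronic energy at B3LYP-D3/TZVP in the gas phase (above the separate products, each as the data set optimised it on its own). A second calculation, at the more reliable ωB97M-V/def2-TZVP//B3LYP-D3(BJ)/def2-SVP and with each molecule at its lowest located minimum, gives this step a forward barrier of 88.5 kcal/mol.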